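Let us put the dimethoxymethyl reaction on the board: `Br[c:4]1o[cH:8][cH:3][cH:1]1.COC(OC)[CH:9]=[O:6]>>COC(OC)[C@@H:9]1[C@:4]2(Br)O[C@@H:8]([CH:3]=[CH:1]2)[O:6]1`. The furan `Br[c:4]1[cH:1][cH:3][cH:8]o1` carries bromine on C4, and C8, on the other side of the ring oxygen, carries hydrogen. Round the ring we walk from C4 through C1 and C3 to C8. The aldehyde brings C9 and O6, and the two new bonds are C4-C9 and C8-O6. In the drawing, C4-C1, C3-C8 and C9-O6 each drop to a single bond, and C1-C3 rises to a double bond. We look at the exo path in both members, with the reacting atoms in a ring of six atoms at the transition state.

The one thing that differs is the group on C9, an atom that takes on a new bond. The dimethoxymethyl member has a carbon with two methoxy groups there, in `COC(C=O)OC`. The 2-chlorophenyl member has a benzene ring with chlorine at the ortho position, in `O=Cc1ccccc1Cl`.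

What should such a change do? The forecaster reasoned that the barrier would depend on how electrophilic C9 would be and on what the aldehyde would give up on the way to the transition state. The forecaster expected the 2-chlorophenyl member to lose its conjugation between carbonyl and ring as C9 pyramidalized, and that loss would push its barrier up. The dimethoxymethyl member would have no such conjugation to give up. The forecaster argued that the inductive pull of the two oxygens would make C9 markedly more electrophilic. The forecaster concluded that the dimethoxymethyl member would have the lower barrier, and that the gap would be moderate.

Unless something else is named, an energy here is an electronic energy at ωB97M-V/def2-TZVP on geometries from B3LYP-D3(BJ)/def2-SVP in the gas phase and a barrier is counted from the separated molecules. On the order of the two members, the blind forecast that the dimethoxymethyl member would have the lower barrier holds: the barrier in electronic energy above the separated molecules at ωB97M-V/def2-TZVP//B3LYP-D3(BJ)/def2-SVP in the gas phase for the dimethoxymethyl member, 21.9 kcal/mol, is lower than that for the 2-chlorophenyl member, 23.3 kcal/mol. The blind forecast of 2.5 kcal/mol for the gap by which the dimethoxymethyl member would lie below the other, both barriers taken in electronic energy above the separated molecules at ωB97M-V/def2-TZVP//B3LYP-D3(BJ)/def2-SVP in the gas phase, came out 1.1 kcal/mol too large, which counts as a hit. In the calculation, the barrier in electronic energy above the separated molecules at ωB97M-V/def2-TZVP//B3LYP-D3(BJ)/def2-SVP in the gas phase of the dimethoxymethyl member lies 1.4 kcal/mol below that of the 2-chlorophenyl member. Beside it stands a second pair of barriers: the barrier in electronic energy above the separated molecules at B3LYP-D3(BJ)/def2-SVP in the gas phase for the 2-chlorophenyl member, 22.5 kcal/mol, is higher than that for the dimethoxymethyl member, 20.1 kcal/mol.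

Now we turn to the two transition states. The bond orders are of Wiberg's kind, in the IAO basis, at B3LYP-D3(BJ)/def2-SVP. The bond at the carbon with the varied group is C4-C9, and we begin there. The two members are about the same in the mean share of their change in bond order that the two forming bonds have made and the share of its change in bond order that C4-C9 has made, all at the transition state. The other new bond is C8-O6, at the carbonyl oxygen. The share of its change in bond order that C8-O6 has made at the transition state of the dimethoxymethyl member, 41%, is smaller than that at the transition state of the 2-chlorophenyl member, 52%. For the aryl aldehyde on its own, C4-C9 and C8-O6 are about equally far along at the transition state of the 2-chlorophenyl member.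

How evenly do the two new bonds move? The synchronicity at the transition state of the dimethoxymethyl member, 0.83, is smaller than that at the transition state of the 2-chlorophenyl member, 0.96. And where on the path do the saddle points sit? The transition state is central in both members. At the far end of the step stand the bicyclic products, and there the reaction energy in electronic energy between the separate, relaxed molecules of the two sides at ωB97M-V/def2-TZVP//B3LYP-D3(BJ)/def2-SVP in the gas phase for the 2-chlorophenyl member, 0.2 kcal/mol, is higher than that for the dimethoxymethyl member, -3.7 kcal/mol.

Does the share of C8-O6 go along with the barrier in this pair?

In this pair the lower barrier in electronic energy above the separated molecules at ωB97M-V/def2-TZVP//B3LYP-D3(BJ)/def2-SVP in the gas phase goes with the smaller share of its change in bond order that C8-O6 has made at the transition state.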